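`C[C:6]1=[C:8](c2cccc(F)c2)[C@@H:9]2CC[C@H:3]1[C:5]2=[O:7]>>C[C:6]1=[CH:3]CC[CH:9]=[C:8]1c1cccc(F)c1.[C-:5]#[O+:7]`

`C[C:6]1=[C:8](Cl)[C@@H:9]2CC[C@H:3]1[C:5]2=[O:7]>>C[C:6]1=[CH:3]CC[CH:9]=[C:8]1Cl.[C-:5]#[O+:7]`

One class holds both reactions shown: taken from left to right as drawn, either one is a cheletropic loss of carbon monoxide from a cyclic ketone to a diene.

Single change between the two structures: the group on C8, a 3-fluorophenyl ring in the 3-fluorophenyl member and a chlorine atom in the chloro member. Left-hand side, both members: one molecule, a bridged bicyclic ketone. Its six-membered carbon ring is C3, C6, C8, C9 and two methylene carbons, C6 and C8 share a double bond, and the carbonyl carbon C5, carrying O7, is a one-atom bridge between the bridgeheads C3 and C9. Right-hand side, both members: two molecules, a cyclohexadiene and carbon monoxide.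

Bonds gone: C9-C5 and C3-C5 break, so C5 and O7 stand apart from the ring on the right, as carbon monoxide, drawn with a triple bond between them. In the ring, C9-C8 rises to a double bond, C6-C3 rises to a double bond, and C8-C6 drops to a single bond. The diene runs C3, C6, C8, C9.

Now where the changed group sits. On the left it stands on C8, an atom of both C8-C6 and C9-C8, and C8 is next to C9, which holds the C9-C5 bond. On the right it stands on C8 as well, an inner carbon of the diene.

The four numbers rest on the structures optimised in the gas phase; the four reaction energies are electronic energies, computed at B3LYP-D3(BJ)/def2-SVP; which member has the lower, that is the more negative, reaction energy is said only for differences above 1.0 kcal/mol; right-hand side less left-hand side, taken between the separate, relaxed molecules of the two sides: that is either member's reaction energy.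

In the gas phase the reaction energy of the 3-fluorophenyl member is 14.1 kcal/mol and that of the chloro member 11.8 kcal/mol; the chloro member's reaction energy is the lower of the two, by 2.3 kcal/mol.

The reaction energies in a conductor-like polarizable continuum model of toluene are 15.4 kcal/mol (the 3-fluorophenyl member) and 12.8 kcal/mol (the chloro member): a difference of 2.6 kcal/mol, and the chloro member lies lower.

The difference, the chloro member's reaction energy less the 3-fluorophenyl member's, is what a formal exchange would cost or give: the chloro member's reaction forwards together with the 3-fluorophenyl member's backwards.

Between the gas phase and the conductor-like model of toluene the shifts in reaction energy are +1.3 kcal/mol for the 3-fluorophenyl member, +1.0 kcal/mol for the chloro member; with its sign, the difference is -2.3 kcal/mol before and -2.6 kcal/mol after the change, 0.3 kcal/mol apart.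

Within the class (320 counted pairs from 264 reactions), the median shift of a reaction energy is 1.3 kcal/mol in size, the median change of a difference 0.2 kcal/mol; eight in ten differences change by 0.4 kcal/mol or less; a lower member is named in the gas phase in 192 pairs; in the conductor-like model of toluene that member stays lower in 178, gives way in none, and the call is too close in 14; this pair was itself counted.

If a further pair from the class is to be judged, the difference in the gas phase is kept as the estimate in the conductor-like model of toluene, with 0.4 kcal/mol either way covering eight cases out of ten; the lower member stays the lower in 178 of 192 pairs that can be ranked; the 0.2 kcal/mol of a difference compares with 1.3 kcal/mol for a reaction energy on its own: at least double; what is measured is the change of medium, not the error of the continuum model.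

This pair's own difference changes by 0.3 kcal/mol between the two settings, within the rule's 0.4 kcal/mol; in the gas phase as in the conductor-like model of toluene, the lower reaction energy belongs to the chloro member.

How often such an estimate holds was counted on some computed cases of the class; for further cases it may hold less often.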